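On first seeing the structures, the forecaster thought of a shift of the cyanate group across the allyl unit. What the drawings themselves show can be set down plainly. The reactant `N#Cc1cccc([C@H:4]([CH:9]=[CH2:6])[O:3][C:1]#[N:5])c1` carries the cyanate oxygen O3 on C4, the carbon that also bears the aryl ring and the vinyl group. In the product `N#Cc1cccc(/[CH:4]=[CH:9]\[CH2:6][N:5]=[C:1]=[O:3])c1` the three-atom unit is attached through N5 to the methylene carbon C6. O3-C4 breaks and N5-C6 forms. C4-C9 and O3-C1 rise to double bonds, C1-N5 drops from a triple to a double bond and C9-C6 drops to a single bond. The atoms O3, C1, N5, C6, C9 and C4 make up a ring of six atoms at the transition state.

The forecaster reasoned that the isocyanate should be the better arrangement of the three-atom unit, and that the new alkene next to the aryl ring should add to the driving force. A strongly downhill step, it reasoned, should pass through a transition state that still looks like the reactant. The breaking bond was therefore expected to be stretched only somewhat, and the forming bond was expected to remain long. The forecaster argued that the aryl group on C4 should stabilise partial positive character at that carbon as the oxygen departs. It reasoned that this should let bond breaking run ahead of bond making, and that it should bring the barrier down relative to a plain allyl case. The cyano group on the ring was thought to work against this stabilisation only weakly. From all this the forecaster expected a fairly low barrier and an early saddle point, with the nitrogen-carbon gap expected to be the longer of the two distances.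

The geometry of the saddle point comes first. For the breaking bond, the optimised structures have an O3-C4 distance of 1.48 Å at the reactant end of the path and an O3-C4 distance of 2.03 Å at the transition state. The forecast of 2.00 Å for O3-C4 came out 0.03 Å too short, which counts as a hit. The forming contact is found with an N5-C6 distance of 2.54 Å, against an N5-C6 distance of 1.43 Å at the product end of the path. On this second distance, the blind forecast of 2.25 Å for N5-C6 at the transition state came out 0.29 Å too short.

How far each bond has travelled is a matter of bond orders; here charges are IAO charges and bond orders are Wiberg bond orders in the IAO basis, at B3LYP-D3(BJ)/def2-SVP. By that count, O3-C4 stands at 59% of its change in bond order at the transition state, while N5-C6 stands at 14% of its change in bond order. In the calculation on average the two forming and breaking bonds stand at 36% of their change in bond order, and the analysis assigns a synchronicity of 0.38 at the transition state. As to where the saddle point lies on the path, the blind forecast that the transition state would be early holds: the saddle point is early.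

The energies remain. For these, the level is ωB97M-V/def2-TZVP//B3LYP-D3(BJ)/def2-SVP in the gas phase and the energies are given in free energy (harmonic, 1 atm), unless something else is named; a barrier is counted from the minimum at the reactant end of the path. The two ends of the path are separated by a reaction energy of -28.3 kcal/mol in free energy (harmonic, 1 atm) between the minima at the two ends of the path at ωB97M-V/def2-TZVP//B3LYP-D3(BJ)/def2-SVP in the gas phase. What can be said about the dependence on the functional is that the barrier in free energy (harmonic, 1 atm) above the minimum at the reactant end of the path in the gas phase, always with the saddle point and the minima on both sides as optimised at B3LYP-D3(BJ)/def2-SVP, comes to 10.8 kcal/mol at B3LYP-D3(BJ)/def2-SVP, 18.3 kcal/mol at M06-2X/6-311+G(d,p), 14.3 kcal/mol at PBE0-D3(BJ)/def2-SVP, 15.1 kcal/mol at ωB97X-D/6-311+G(d,p) and 16.4 kcal/mol at ωB97M-V/def2-TZVP. Regarding the height of the climb, the blind forecast of 22.0 kcal/mol for the barrier in free energy (harmonic, 1 atm) above the minimum at the reactant end of the path at ωB97M-V/def2-TZVP//B3LYP-D3(BJ)/def2-SVP in the gas phase came out 5.6 kcal/mol too high.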